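`CC[C@@:9]1(CC(=O)OC)[CH2:7][C:3](=O)[O:1]1`

C9 carries an ethyl group and a side arm, a methylene bearing a methyl ester group. Its neighbour C7 is a bare methylene, C3 is a carbonyl carbon bonded to C7, and O1 links C3 back to C9. The reactant therefore holds a four-membered ring with one oxygen in it.

Drawn as a whole, the step is `CC[C@@:9]1(CC(=O)OC)[CH2:7][C:3](=O)[O:1]1>>CC[C:9](CC(=O)OC)=[CH2:7].O=[C:3]=[O:1]`. The bonds C7-C3 and C9-O1 break, while C7-C9 rises to a double bond and O1-C3 rises to a double bond.

As drawn, from left to right, this step is a loss of carbon dioxide from a beta-lactone ([2+2] cycloreversion to an alkene).

What should the substituents on C9 do to the climb? The forecaster reasoned that C9-O1 would lengthen ahead of the carbon-carbon bond. It pictured partial positive charge gathering on C9. The forecaster argued that the two alkyl-type groups on C9 should stabilize that charge. The ester group, one carbon removed, should counteract this only slightly. The forecaster concluded that the barrier should lie somewhat under that of the bare parent ring.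

What about the energy of the whole step? The forecaster expected the two lost single bonds to be repaid by the new pi bonds of the alkene and of carbon dioxide, with the opening of the small ring as a further gain. It judged that the step should run clearly downhill.

How high, then, is the climb? Barriers are counted from the reactant at its lowest located minimum; unless something else is named they are given in electronic energy, in the gas phase, at ωB97M-V/def2-TZVP//B3LYP-D3(BJ)/def2-SVP. The calculation finds a barrier of 40.7 kcal/mol in electronic energy above the reactant at its lowest located minimum at ωB97M-V/def2-TZVP//B3LYP-D3(BJ)/def2-SVP in the gas phase. The blind forecast of 37.0 kcal/mol for the barrier in electronic energy above the reactant at its lowest located minimum at ωB97M-V/def2-TZVP//B3LYP-D3(BJ)/def2-SVP in the gas phase came out 3.7 kcal/mol too low.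

Does that number depend on the kind of energy quoted? Zero-point energy is the vibrational energy that a molecule keeps even at absolute zero. With that term included, the computed climb is a barrier of 38.6 kcal/mol in electronic energy with zero-point energy above the reactant at its lowest located minimum at ωB97M-V/def2-TZVP//B3LYP-D3(BJ)/def2-SVP in the gas phase. The next rung is a barrier of 38.9 kcal/mol in enthalpy above the reactant at its lowest located minimum at ωB97M-V/def2-TZVP//B3LYP-D3(BJ)/def2-SVP in the gas phase. Then comes a barrier of 38.8 kcal/mol in free energy (harmonic, 1 atm) above the reactant at its lowest located minimum at ωB97M-V/def2-TZVP//B3LYP-D3(BJ)/def2-SVP in the gas phase. The treatment of the low modes gives a barrier of 38.6 kcal/mol in free energy (low modes after Grimme, 1 atm) above the reactant at its lowest located minimum at ωB97M-V/def2-TZVP//B3LYP-D3(BJ)/def2-SVP in the gas phase. A change of standard state yields a barrier of 38.6 kcal/mol in free energy (low modes after Grimme, 1 M) above the reactant at its lowest located minimum at ωB97M-V/def2-TZVP//B3LYP-D3(BJ)/def2-SVP in the gas phase.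

Where does the step lead? The path closes with a -9.6 kcal/mol reaction energy in electronic energy between the minima at the two ends of the path at ωB97M-V/def2-TZVP//B3LYP-D3(BJ)/def2-SVP in the gas phase. A second figure for the same two ends is a -12.4 kcal/mol reaction energy in electronic energy between the minima at the two ends of the path at B3LYP-D3(BJ)/def2-SVP in the gas phase. Last comes a -4.1 kcal/mol reaction energy in electronic energy between the separate, relaxed molecules of the two sides at ωB97M-V/def2-TZVP//B3LYP-D3(BJ)/def2-SVP in the gas phase. On the energy of the whole step, the blind forecast of -18.0 kcal/mol for the reaction energy in electronic energy between the separate, relaxed molecules of the two sides at ωB97M-V/def2-TZVP//B3LYP-D3(BJ)/def2-SVP in the gas phase came out 13.9 kcal/mol too low.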